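`C/[N:4]=[CH:1]/[CH:6]=[C:9](/Cl)[CH3:3]>>C[NH:4]/[CH:1]=[CH:6]\[C:9](Cl)=[CH2:3]`

`C/[N:4]=[CH:1]/[CH:6]=[C:9](/c1cccc([N+](=O)[O-])c1)[CH3:3]>>C[NH:4]/[CH:1]=[CH:6]\[C:9](c1cccc([N+](=O)[O-])c1)=[CH2:3]`

Read from left to right, both reactions drawn here are of one class: each is a [1,5] sigmatropic shift of hydrogen from a methyl group, cis to the imine carbon and facing the lone pair of nitrogen, to the nitrogen of a 1-azadiene, giving a dienamine.

The two structures differ in one group, the substituent on C9: a chlorine atom in the chloro member, a 3-nitrophenyl group in the 3-nitrophenyl member. That aryl group is a benzene ring joined to C9 through one ring carbon, with a nitro group meta to that ring carbon. Everything else in the two reactants is drawn alike. Each is an open-chain imine with a methyl group on N4; N4 is double-bonded to C1, C1 is joined to C6, C6 is double-bonded to C9, and C9 carries, beside the varied group, the methyl carbon C3, which holds H3 among its three hydrogens. The reacting chain thus runs N4, C1, C6, C9, C3. In both reactions H3-N4 forms and H3-C3 breaks, so H3 passes from one end of that chain to the other. Along the chain, C3-C9 rises to a double bond, C6-C1 rises to a double bond, C9-C6 drops to a single bond and C1-N4 drops to a single bond. The varied group stands on C9, directly bonded to C3, the carbon that loses H3, and three bonds along the chain from N4. C9 itself neither gains nor loses a bond to H3. Each product carries an N-H bond at N4, which keeps its methyl group, a double bond between C1 and C6, and a methylene end C3 on C9, which still bears the chloro or 3-nitrophenyl group.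

At 1.0 kcal/mol or less a gap counts as too close to call; the two barriers have the same kind of zero: the reactant at its lowest located minimum; all barriers here are electronic energies in the gas phase; both levels use one set of geometries, optimised at B3LYP-D3(BJ)/def2-SVP.

The chloro member comes to a barrier of 27.8 kcal/mol at M06-2X/def2-TZVP, the 3-nitrophenyl member to one of 26.9 kcal/mol; with 0.9 kcal/mol between the two, the barriers are too close to call.

The barriers at ωB97M-V/def2-TZVP are 28.5 kcal/mol for the chloro member and 27.4 kcal/mol for the 3-nitrophenyl member; the gap is 1.1 kcal/mol, and the lower barrier is the 3-nitrophenyl member's.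

Set against M06-2X/def2-TZVP, ωB97M-V/def2-TZVP moves the chloro member's barrier by +0.7 kcal/mol and the 3-nitrophenyl member's by +0.5 kcal/mol; with its sign, as the 3-nitrophenyl member's barrier less the chloro member's, the gap reads -0.9 kcal/mol and then -1.1 kcal/mol: a move of 0.2 kcal/mol.

Over 163 counted pairs, made of 135 reactions of this class, a gap moves by 0.2 kcal/mol in the median where a barrier moves by 0.5 kcal/mol (sizes alone), and by 0.5 kcal/mol or less in eight pairs of ten; of the 95 pairs whose gap is called at M06-2X/def2-TZVP, the order at ωB97M-V/def2-TZVP is the same in 90, the reverse in none and too close to call in 5; the class's count takes in this pair too.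

Turning to a further pair of the class, the gap at M06-2X/def2-TZVP carries over to ωB97M-V/def2-TZVP as it is, within 0.5 kcal/mol in eight cases of ten; against a gap's 0.2 kcal/mol, a barrier's own median move is 0.5 kcal/mol: twice as much or more; these numbers are on the change of level alone, not on how true either level is.

With 0.2 kcal/mol, the move of this pair's gap lies within the allowance of 0.5 kcal/mol; too close to call at M06-2X/def2-TZVP, the pair's order is called at ωB97M-V/def2-TZVP: the 3-nitrophenyl member has the lower barrier.

How often such an estimate holds was counted on some computed cases of the class; for further cases it may hold less often.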